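What could the forecaster see, and what not? It had the structures, the bonds that change, the level and the medium, and it had no number from the calculation. The step as drawn is `CC(=O)[N-:9]/[N+:7](C)=[N:1]/C.N#CC[CH:6]=[CH2:2]>>CC(=O)[N:9]1[N:7](C)[N:1](C)[CH2:2][C@@H:6]1CC#N`.

As drawn, from left to right, this step is a 1,3-dipolar cycloaddition of an azimine to an alkene.

Partner A is `C/[N:1]=[N+:7](\C)[N-:9]C(C)=O`, which bears N1, N7 and N9, and partner B is `[CH2:2]=[CH:6]CC#N`, which bears C2 and C6.

Partner A is a chain of three nitrogens. N1 carries a methyl group, N7 in the middle carries a methyl group and the formal positive charge, and N9 carries the acetyl group and the formal negative charge. Partner B is a terminal alkene: C2 is the methylene end, and C6 carries the cyanomethyl group. The bonds N1-C2 and N9-C6 form, and a five-membered ring closes through N1, N7, N9, C6 and C2. The drawing leaves three things open: how high the barrier is, how long the new bonds are at the saddle point, and where on the path that saddle point lies.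

On all three, reasoning had to do the work. The forecaster judged the azimine a reactive dipole and the alkene unactivated. The cost of joining two molecules into one should add to that in free energy. The forecaster reasoned that the methyl-bearing N1 would be the stronger nucleophile of the two ends. It should attack the accessible terminus C2, and that bond should be the shorter one. N9 should be the poorer nucleophile because the acetyl group would draw its lone pair into the carbonyl. It would also have to bond to C6, which should be the more shielded carbon. N9-C6 was expected to trail the other bond. The forecaster concluded from these lengths that the transition state would be central.

Each of these claims needs its test, and energies need terms: energies are given in free energy (harmonic, 1 M) at ωB97M-V/def2-TZVP//B3LYP-D3(BJ)/def2-SVP in the gas phase and a barrier is counted from the separated molecules, unless something else is named. What does it cost to bring the partners into shape, and what do they get back?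

The 9.8 kcal/mol of electronic energy to distort partner A, the 10.9 kcal/mol of electronic energy to distort partner B and the electronic interaction energy of -15.3 kcal/mol between them add up to the barrier of 5.4 kcal/mol in electronic energy above the separated molecules at B3LYP-D3(BJ)/def2-SVP in the gas phase.

Does a continuum around the molecules change that electronic figure? With one polar model, the barrier, counted from the separated molecules, rises by 3.0 kcal/mol on the way from the gas phase into the SMD (solvation model based on density) continuum model of acetonitrile, at B3LYP-D3(BJ)/def2-SVP, in electronic energy. With its counterpart for a nonpolar medium, the barrier, counted from the separated molecules, moves by 1.0 kcal/mol on the way from the gas phase into the SMD (solvation model based on density) continuum model of toluene, at B3LYP-D3(BJ)/def2-SVP, in electronic energy: the two values count as about the same.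

How high is the free-energy barrier, and how much hangs on the choice of method?

On the geometries optimised at B3LYP-D3(BJ)/def2-SVP, the saddle point's and those of the minima on both sides, the barrier in free energy (harmonic, 1 M) above the separated molecules in the gas phase comes to 18.9 kcal/mol at B3LYP-D3(BJ)/def2-SVP, 18.8 kcal/mol at B3LYP-D3(BJ)/6-31G(d), 23.3 kcal/mol at M06-2X/6-311+G(d,p), 26.6 kcal/mol at ωB97X-D/def2-TZVP and 25.9 kcal/mol at ωB97M-V/def2-TZVP. The blind forecast of 27.0 kcal/mol for the barrier in free energy (harmonic, 1 M) above the separated molecules at ωB97M-V/def2-TZVP//B3LYP-D3(BJ)/def2-SVP in the gas phase lies 1.1 kcal/mol over the calculated value and counts as a hit.

What lies on the other side of the saddle point? The two sides of the step differ by a -32.6 kcal/mol reaction energy in free energy (harmonic, 1 M) between the separate, relaxed molecules of the two sides at ωB97M-V/def2-TZVP//B3LYP-D3(BJ)/def2-SVP in the gas phase. Does anything stand between them? In the calculation, the path runs in one stage.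

Now the geometry, one new bond at a time. The optimised saddle point has an N1-C2 distance of 2.06 Å at the transition state. The forecast of 2.18 Å for N1-C2 is 0.12 Å longer than the calculated value and counts as a hit.

The other new bond comes with an N9-C6 distance of 2.15 Å. The forecast of 2.38 Å for N9-C6 is 0.23 Å longer than the calculated value.

A length at the saddle point needs its end point for scale, and the product has an N1-C2 distance of 1.45 Å at the product end of the path and an N9-C6 distance of 1.47 Å.

Where, then, does the saddle point lie on the path? That question needs a measure of bonding: charges are IAO charges and bond orders are Wiberg bond orders in the IAO basis, at B3LYP-D3(BJ)/def2-SVP. The new bonds stand at a bond order of 0.42 for N1-C2 at the transition state and a bond order of 0.35 for N9-C6. Inside the partners, the same structure carries a bond order of 1.32 for N1-N7, a bond order of 1.48 for C2-C6 and a bond order of 1.21 for N7-N9.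

Set against the whole path, N1-C2 has made 43% of its change in bond order, and N9-C6 has made 36% of its change in bond order. The two forming bonds have made 39% of their change in bond order on average. The blind forecast that the transition state would be central does not hold: the saddle point is early. The path computed for this step runs through the exo saddle point.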